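In `c1csc([C:4]#[N+:5][O-:9])c1.C[C:7](C)=[CH:1]F>>C[C:7]1(C)[C:4](c2cccs2)=[N:5][O:9][C@@H:1]1F`, C4 carries a thiophene ring and is bonded to N5, which carries O9; on the other partner, C7 bears two methyl groups, C1 bears one fluorine and one hydrogen, and a double bond joins C7 to C1. As drawn, from left to right, this step is a 1,3-dipolar cycloaddition of a nitrile oxide to an alkene. The drawing shows C4-C7 and O9-C1 as the two new bonds, and C7-C1 drops to a single bond while C4-N5 drops from a triple to a double bond. In the product, C7, C4, N5, O9 and C1 make up a five-membered ring that still holds the thiophene ring on C4, the two methyl groups on C7 and the fluorine on C1.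

The saddle point, where the reacting atoms form a ring of five atoms, and the minima on both sides were optimised at B3LYP-D3(BJ)/def2-SVP. Every other level here is a single point on those structures. How high is the saddle point, how far down does the product lie, and how far do both numbers differ from level to level?

For all that follows, unless the sentence names something else, read every energy as electronic energy at B3LYP-D3(BJ)/def2-SVP in the gas phase and every barrier as measured from the separated molecules. The path from the two reactants to the saddle point has a barrier that comes to 12.0 kcal/mol in electronic energy above the separated molecules at B3LYP-D3(BJ)/def2-SVP in the gas phase. For the whole step the calculation finds a reaction energy that comes to -47.6 kcal/mol in electronic energy between the separate, relaxed molecules of the two sides at B3LYP-D3(BJ)/def2-SVP in the gas phase.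

The next single point differs in its basis set alone. It assigns the step a barrier that comes to 10.2 kcal/mol in electronic energy above the separated molecules at B3LYP-D3(BJ)/6-31G(d)//B3LYP-D3(BJ)/def2-SVP in the gas phase. Its counterpart for the two sides is a reaction energy that comes to -51.5 kcal/mol in electronic energy between the separate, relaxed molecules of the two sides at B3LYP-D3(BJ)/6-31G(d)//B3LYP-D3(BJ)/def2-SVP in the gas phase. With B3LYP-D3(BJ)/def2-SVP as the reference, B3LYP-D3(BJ)/6-31G(d)//B3LYP-D3(BJ)/def2-SVP gives a barrier, counted from the separated molecules, that is 1.8 kcal/mol lower, in electronic energy in the gas phase.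

What does M06-2X/6-31G(d) give on the same structures? The saddle point there has a barrier that comes to 15.6 kcal/mol in electronic energy above the separated molecules at M06-2X/6-31G(d)//B3LYP-D3(BJ)/def2-SVP in the gas phase. The step as a whole comes out with a reaction energy that comes to -58.9 kcal/mol in electronic energy between the separate, relaxed molecules of the two sides at M06-2X/6-31G(d)//B3LYP-D3(BJ)/def2-SVP in the gas phase. With B3LYP-D3(BJ)/def2-SVP as the reference, M06-2X/6-31G(d)//B3LYP-D3(BJ)/def2-SVP gives a barrier, counted from the separated molecules, that is 3.6 kcal/mol higher, in electronic energy in the gas phase.

A further basis set makes this M06-2X/6-311+G(d,p). The step then has a barrier that comes to 16.9 kcal/mol in electronic energy above the separated molecules at M06-2X/6-311+G(d,p)//B3LYP-D3(BJ)/def2-SVP in the gas phase. Its two sides are separated by a reaction energy that comes to -54.5 kcal/mol in electronic energy between the separate, relaxed molecules of the two sides at M06-2X/6-311+G(d,p)//B3LYP-D3(BJ)/def2-SVP in the gas phase. With B3LYP-D3(BJ)/def2-SVP as the reference, M06-2X/6-311+G(d,p)//B3LYP-D3(BJ)/def2-SVP gives a barrier, counted from the separated molecules, that is 4.9 kcal/mol higher, in electronic energy in the gas phase.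

One level remains. The saddle point receives a barrier that comes to 16.3 kcal/mol in electronic energy above the separated molecules at ωB97M-V/def2-TZVP//B3LYP-D3(BJ)/def2-SVP in the gas phase. For the whole step there is a reaction energy that comes to -56.0 kcal/mol in electronic energy between the separate, relaxed molecules of the two sides at ωB97M-V/def2-TZVP//B3LYP-D3(BJ)/def2-SVP in the gas phase. With B3LYP-D3(BJ)/def2-SVP as the reference, ωB97M-V/def2-TZVP//B3LYP-D3(BJ)/def2-SVP gives a barrier, counted from the separated molecules, that is 4.3 kcal/mol higher, in electronic energy in the gas phase.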